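`COC(=O)[C:5](=[O:3])[CH2:2][Si:9](C)(C)C`

I begin with the drawing. C2 is a methylene carbon that carries the trimethylsilyl group through Si9. Its neighbour C5 is a ketone carbon, double-bonded to O3. C5 also bears the methyl ester group.

Here is the step: `COC(=O)[C:5](=[O:3])[CH2:2][Si:9](C)(C)C>>COC(=O)[C:5]([O:3][Si:9](C)(C)C)=[CH2:2]`.

The step drawn here, read from left to right, is a 1,3-shift of a silyl group from carbon to oxygen.

On the right side O3 carries Si9, and C2 is a methylene end double-bonded to C5. I list the changes. Si9-O3 forms. Si9-C2 breaks. C2-C5 rises to a double bond. C5-O3 drops to a single bond.

I set down what a forecaster would say with no number in hand. The forecaster reasoned that silicon would expand its coordination and take up an oxygen lone pair while still bound to C2. The forecaster concluded that Si9-O3 would change before Si9-C2. The forecaster pictured both changes as one continuous motion with no intermediate. It expected a single transition state. The forecaster argued that the ester group would conjugate with the emerging double bond and that this would pull the transition state toward the midpoint. The forecaster reasoned that stretching the strong silicon-carbon bond would make the barrier costly and that the strength of the new silicon-oxygen bond would work against that cost.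

Now I walk the path and fix my terms. Unless something else is named, an energy here is an electronic energy at B3LYP-D3(BJ)/def2-SVP in the gas phase, and a barrier is counted from the minimum at the reactant end of the path. The bond orders are of Wiberg's kind, in the IAO basis.

I watch Si9 and its two partners, O3 and C2. At 25% of the stretch of the path in which the bonds change the electronic energy at B3LYP-D3(BJ)/def2-SVP in the gas phase is 29.1 kcal/mol above the minimum at the reactant end of the path, with Si9-O3 at 2.23 Å (bond order 0.18), Si9-C2 at 2.09 Å (0.65).

Where does the transition state lie? The transition state lies at 49% of the stretch of the path in which the bonds change. As for the character of the saddle point, the blind forecast that the transition state would be central holds: judged by how far the bond changes have come at the transition state, 53% on average (under 40% early, over 60% late), the transition state is central; the per cent of the stretch says where it lies on the way, which is another measure.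

How high is that saddle point? The calculation gives a 33.9 kcal/mol barrier in electronic energy above the minimum at the reactant end of the path at ωB97M-V/def2-TZVP//B3LYP-D3(BJ)/def2-SVP in the gas phase. The path itself carries a 37.3 kcal/mol barrier in electronic energy above the minimum at the reactant end of the path at B3LYP-D3(BJ)/def2-SVP in the gas phase. The blind forecast of 27.0 kcal/mol for the barrier in electronic energy above the minimum at the reactant end of the path at B3LYP-D3(BJ)/def2-SVP in the gas phase was 10.3 kcal/mol too low.

Next I look at Si9-O3 and Si9-C2 again. At 76% of the stretch of the path in which the bonds change the electronic energy at B3LYP-D3(BJ)/def2-SVP in the gas phase is 27.8 kcal/mol above the minimum at the reactant end of the path, with Si9-O3 at 1.87 Å (bond order 0.57), Si9-C2 at 2.56 Å (0.09). At 76% of that stretch the path is not yet at its end: the energy there lies 39.5 kcal/mol above the minimum at the product end of the path. For the whole step I have a reaction energy in electronic energy between the minima at the two ends of the path at B3LYP-D3(BJ)/def2-SVP in the gas phase that comes to -11.7 kcal/mol.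

How many stages does the path have? The blind forecast that the path would run in one stage holds: along the path the bonds change in one stage. The forecast that Si9-O3 would change before Si9-C2 along the path stays open: the calculation does not settle it.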